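`C[O:5][C:8][CH2:1]c1cccc(C#N)c1`

Student: What changes between the two sides of this step, and how far can I carry its result to a further step of its kind?

Tutor: Start with the groups at the reacting atoms. A methoxy group, bonded through O5, sits on C8, and a benzene ring with a cyano group meta to its point of attachment sits on the neighbouring carbon, C1. Here is the step as drawn: `C[O:5][C:8][CH2:1]c1cccc(C#N)c1>>C[O:5]/[CH:8]=[CH:1]\c1cccc(C#N)c1`. As drawn, from left to right, this step is a 1,2-shift of hydrogen in a singlet carbene.

On the left, C8 is the carbene carbon: it has two bonds, one to O5 and one to C1, and bears no hydrogen. C1 is a methylene carbon, bonded to C8 and the ring and carrying H1 and one further hydrogen. On the right stands an enol ether, `C[O:5]/[CH:8]=[CH:1]\c1cccc(C#N)c1`, an isomer of the carbene. H1 passes from C1 to C8. The H1-C8 bond is new on the product side, the H1-C1 bond is gone, and C1-C8 rises to a double bond. C8 now carries O5, C1 and the former H1, while C1 carries the ring, C8 and its remaining hydrogen. As drawn, the methoxy group and the ring stand cis across the double bond.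

The energies are electronic, in the gas phase; by reaction energy is meant the difference between the reactant and the product, each at its lowest located minimum; the two levels differ in how the energy is computed, not in the structures: the geometries are those of B3LYP-D3(BJ)/def2-SVP. For this step the calculation gives a reaction energy of -55.8 kcal/mol at B3LYP-D3(BJ)/def2-SVP and of -50.2 kcal/mol at ωB97M-V/def2-TZVP: the reaction energy shifts by +5.6 kcal/mol. Within the class, over 117 counted steps, the median shift is +3.7 kcal/mol and eight of ten fall between +2.6 kcal/mol and +5.4 kcal/mol; this step, not one of those counted, lies over that span. Given a further step of the class, add 3.7 kcal/mol to the value at B3LYP-D3(BJ)/def2-SVP, and the result estimates that step's reaction energy at ωB97M-V/def2-TZVP, allowing 1.7 kcal/mol (how far that span reaches from its median); it is the shift's spread that the margin measures: how near either level comes to the true value is another matter. Worked on this step, -55.8 kcal/mol plus 3.7 kcal/mol makes -52.1 kcal/mol; at ωB97M-V/def2-TZVP the calculation gives -50.2 kcal/mol, a gap of 1.9 kcal/mol, outside the margin; the rule aside, 5.6 kcal/mol separates the value at B3LYP-D3(BJ)/def2-SVP from the value at ωB97M-V/def2-TZVP.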